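`CO[C:9]1=[CH:1][CH:6]=[CH:5]CC1.CC[C:7]#[C:8]C(C)=O`

Let us begin with the ring of six reacting atoms at the saddle point, C9, C1, C6, C5, C8 and C7, and write out the reaction around it: `CO[C:9]1=[CH:1][CH:6]=[CH:5]CC1.CC[C:7]#[C:8]C(C)=O>>CC[C:7]1=[C:8](C(C)=O)[C@H:5]2CC[C@:9]1(OC)[CH:1]=[CH:6]2`. The step drawn here, read from left to right, is a Diels-Alder reaction with an alkyne as the dienophile. Turning an acyl group about its bond to the alkyne carbon can give more than one saddle point, and only one of them is given here, so its barrier is not shown to be the lowest; in a check of twelve reactions of ester and ketone alkynes (b3lyp-d3bj with def2-svp, three starts each, one group turned) two or three were found, the next about as high as the lowest on ten.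

On the drawing, C9 carries the methoxy group, C7 the ethyl group and C8 the acyl group. C9-C7 forms and C5-C8 forms. C1-C6 rises to a double bond, and C9-C1 and C6-C5 each drop to a single bond. C7-C8 is a triple bond on the left and a double bond on the right.

We optimise the saddle point and the minima on both sides at B3LYP-D3(BJ)/def2-SVP in the gas phase, and every other level is a single point on those geometries. What stands open? How high is the barrier? What is the energy of the whole step? How far does each number move from one level to the next?

For what comes now, unless something else is named, an energy here is an electronic energy at B3LYP-D3(BJ)/def2-SVP in the gas phase and a barrier is counted from the separated molecules. At the geometry's own level, the calculation gives a 13.4 kcal/mol barrier in electronic energy above the separated molecules at B3LYP-D3(BJ)/def2-SVP in the gas phase. The whole step comes out with a -45.7 kcal/mol reaction energy in electronic energy between the separate, relaxed molecules of the two sides at B3LYP-D3(BJ)/def2-SVP in the gas phase.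

We take one level at a time, and the first keeps the basis set of the geometry's own level. That single point carries a 26.7 kcal/mol barrier in electronic energy above the separated molecules at B3LYP/def2-SVP//B3LYP-D3(BJ)/def2-SVP in the gas phase. For the whole step we find a -32.2 kcal/mol reaction energy in electronic energy between the separate, relaxed molecules of the two sides at B3LYP/def2-SVP//B3LYP-D3(BJ)/def2-SVP in the gas phase. In electronic energy in the gas phase, the change from B3LYP-D3(BJ)/def2-SVP to B3LYP/def2-SVP//B3LYP-D3(BJ)/def2-SVP raises the barrier, counted from the separated molecules, by 13.3 kcal/mol.

The next level swaps the basis set. On the same geometries the calculation has a 12.7 kcal/mol barrier in electronic energy above the separated molecules at B3LYP-D3(BJ)/6-31G(d)//B3LYP-D3(BJ)/def2-SVP in the gas phase. The step itself stands at a -45.9 kcal/mol reaction energy in electronic energy between the separate, relaxed molecules of the two sides at B3LYP-D3(BJ)/6-31G(d)//B3LYP-D3(BJ)/def2-SVP in the gas phase. In electronic energy in the gas phase, the change from B3LYP-D3(BJ)/def2-SVP to B3LYP-D3(BJ)/6-31G(d)//B3LYP-D3(BJ)/def2-SVP moves the barrier, counted from the separated molecules, by 0.7 kcal/mol: the two values count as about the same.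

Two further levels remain, each with another functional and another basis set. The first of them brings an 18.4 kcal/mol barrier in electronic energy above the separated molecules at M06-2X/6-311+G(d,p)//B3LYP-D3(BJ)/def2-SVP in the gas phase. Beside it stands a -43.6 kcal/mol reaction energy in electronic energy between the separate, relaxed molecules of the two sides at M06-2X/6-311+G(d,p)//B3LYP-D3(BJ)/def2-SVP in the gas phase. In electronic energy in the gas phase, the change from B3LYP-D3(BJ)/def2-SVP to M06-2X/6-311+G(d,p)//B3LYP-D3(BJ)/def2-SVP raises the barrier, counted from the separated molecules, by 5.0 kcal/mol.

The remaining single point carries a 15.4 kcal/mol barrier in electronic energy above the separated molecules at PBE0-D3(BJ)/def2-TZVP//B3LYP-D3(BJ)/def2-SVP in the gas phase. With it comes a -47.2 kcal/mol reaction energy in electronic energy between the separate, relaxed molecules of the two sides at PBE0-D3(BJ)/def2-TZVP//B3LYP-D3(BJ)/def2-SVP in the gas phase. In electronic energy in the gas phase, the change from B3LYP-D3(BJ)/def2-SVP to PBE0-D3(BJ)/def2-TZVP//B3LYP-D3(BJ)/def2-SVP raises the barrier, counted from the separated molecules, by 2.0 kcal/mol.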